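Seeing an ether and an amino-substituted allene, the forecaster thought of an addition of the ether across one double bond of the allene. The drawn reaction is `C[O:8][CH2:3]C.C=[C:9]=[CH:6]N>>C=[C:9]([CH:6](N)[O:8]C)[CH2:3]C`. In it C3-O8 breaks, C3-C9 forms and O8-C6 forms, and the product is `C=[C:9]([CH2:3]C)[CH:6](N)[O:8]C`. Partner A is `C[CH2:3][O:8]C`, which bears C3 and O8, and partner B is `C=[C:9]=[CH:6]N`, which bears C6 and C9. The four reacting atoms would make up a four-membered ring at the saddle point, and the forecaster reasoned that two sigma bonds and a pi bond would have to be reorganised at once. Such an addition was expected to be costly. The forecaster argued that the amino group on C6 would push its lone pair toward C9, so that C9 could displace O8 from C3. It reasoned that C6 would in turn attract the departing oxygen, and it thought that this polarity would ease the climb only in part. The breaking of a strong carbon-oxygen bond in a four-membered arrangement should, in the forecaster's view, still decide the size of the barrier. For the geometry, the forecaster expected C3-O8 to be stretched substantially and expected O8-C6 to be partial to a like degree, though somewhat shorter. The exchange of a pi bond for a sigma bond should release energy in moderation, so the forecaster pictured a saddle point midway along the path.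

The optimised saddle point is a ring of four atoms, C3, O8, C6 and C9, and the path has a single stage. Its vibrational analysis yields a single imaginary frequency of 702i cm-1. The bond being given up comes into view with C3-O8 at 1.42 Å at the reactant end of the path and C3-O8 at 1.99 Å at the transition state. On this distance, the forecast of 2.05 Å for C3-O8 is 0.06 Å longer than the calculated value and counts as a hit. The new carbon-oxygen contact appears as O8-C6 at 2.08 Å, to be set beside O8-C6 at 1.44 Å at the product end of the path. The blind forecast of 1.95 Å for O8-C6 at the transition state is 0.13 Å shorter than the calculated value and counts as a hit. The guess that O8-C6 would be shorter than C3-O8 does not hold, however: O8-C6 is the longer of the two. The carbon-carbon contact completes the ring, with C3-C9 at 2.22 Å.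

How far has each bond come at this point? For what comes next, bond orders are Wiberg bond orders in the IAO basis and charges are IAO charges. By this measure, C3-O8 has made 53% of its change in bond order at the transition state, while C3-C9 has made 39% of its change in bond order. For the remaining bond, O8-C6 has made 31% of its change in bond order. Over the set, on average the three forming and breaking bonds stand at 41% of their change in bond order. As to the place of the saddle point on the path, the blind forecast that the transition state would be central holds: the saddle point is central.

The electrons are redistributed between the two molecules as well: partner A has taken up 0.19 e of charge at the transition state. At the oxygen the calculation finds O8 with a charge of -0.38 e at the reactant end of the path and O8 with a charge of -0.50 e at the transition state.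

There remains the height of the climb. A convention is needed: unless something else is named, an energy here is an electronic energy at B3LYP-D3(BJ)/def2-SVP in the gas phase, and a barrier is counted from the complex of the two partners. The product side is reached with a reaction energy of -27.1 kcal/mol in electronic energy between the minima at the two ends of the path at B3LYP-D3(BJ)/def2-SVP in the gas phase. Single points on the same geometries give a barrier in electronic energy above the complex of the two partners at M06-2X/def2-TZVP//B3LYP-D3(BJ)/def2-SVP in the gas phase that comes to 86.6 kcal/mol. A further functional returns a barrier in electronic energy above the complex of the two partners at ωB97M-V/def2-TZVP//B3LYP-D3(BJ)/def2-SVP in the gas phase that comes to 82.7 kcal/mol. The geometry's own method yields a barrier in electronic energy above the complex of the two partners at B3LYP-D3(BJ)/def2-SVP in the gas phase that comes to 78.5 kcal/mol. Against this figure, the blind forecast of 48.0 kcal/mol for the barrier in electronic energy above the complex of the two partners at B3LYP-D3(BJ)/def2-SVP in the gas phase lies 30.5 kcal/mol under the calculated value.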